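What happens, bond by bond, in the step `C[Si-:7](C)[S@@H+:2]Cc1ccccc1F>>C[SiH:7](C)[S:2]Cc1ccccc1F`, and where does its transition state lie?

Si7-H2 has to form and S2-H2 has to break, with H2 passing between two atoms that are already bonded to each other. The step drawn here, read from left to right, is a shift of a hydrogen from sulfur to silicon in the Lewis adduct of a silylene with a single thiol molecule, the second half of the insertion into the S-H bond, computed in the gas phase. On the left, Si7 carries two methyl groups and a formal negative charge, while S2 carries H2, the fluorobenzyl group and a formal positive charge. On the right, both formal charges are gone: Si7 holds two methyl groups, the former H2 and S2, and S2 holds Si7 and the fluorobenzyl group. A methylene carbon lies between S2 and the ring.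

What distances does H2 have to bridge? The calculation has an S2-H2 distance of 1.35 Å at the reactant end of the path and an Si7-H2 distance of 1.49 Å at the product end of the path. How long are the two bonds with H2 in transit? The saddle point shows 1.71 Å for Si7-H2 and 1.59 Å for S2-H2 at the transition state, and it has a single imaginary frequency of 837i cm-1.

How far has each bond come? By bond order is meant the Wiberg bond order in the IAO basis, by charge the IAO charge, at B3LYP-D3(BJ)/def2-SVP. The optimised structure has Si7-H2 with a bond order of 0.48 at the transition state and S2-H2 with a bond order of 0.47. In terms of progress, Si7-H2 has covered 54% of the way to its product bond order, and S2-H2 has covered 53% of the way to its product bond order. Si7-H2 and S2-H2 are about equally far along at the transition state. Where does this structure lie between the two ends? This is a central transition state, with a synchronicity of 0.99 at the transition state. The path has a single stage.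

The link between the two heavy atoms also deserves a look. Si7-S2 is drawn single on both sides of the arrow, and the saddle point has Si7-S2 with a bond order of 0.67 at the transition state.

Which atom gives up electrons as the hydrogen crosses? The calculation has Si7 with a charge of 0.28 e at the reactant end of the path and S2 with a charge of 0.16 e. The saddle point, in turn, has Si7 with a charge of 0.51 e at the transition state and S2 with a charge of -0.07 e.

How high is the climb to this structure? Unless something else is named, barriers are counted from the minimum at the reactant end of the path and given in electronic energy, in the gas phase, at ωB97M-V/def2-TZVP//B3LYP-D3(BJ)/def2-SVP. The calculation gives a barrier of 13.0 kcal/mol in electronic energy above the minimum at the reactant end of the path at ωB97M-V/def2-TZVP//B3LYP-D3(BJ)/def2-SVP in the gas phase.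

Where does the step end? The computed profile closes with a -54.5 kcal/mol reaction energy in electronic energy between the minima at the two ends of the path at ωB97M-V/def2-TZVP//B3LYP-D3(BJ)/def2-SVP in the gas phase.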